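I need the bonds made and broken in `CC1(C2OCCO2)CC[C:4](=[O+:8][O-:9])CC1>>C[C@]1(C2OCCO2)CC[C@:4]2(CC1)[O:8][O:9]2`: C4-O9 forms, and C4-O8 drops to a single bond. The two oxygens stay joined to each other. In the reactant, O8 carries a formal positive charge and O9 a formal negative one. Neither charge remains in the product. The carbon C4 stands in a six-membered ring, and the carbon across that ring bears a methyl group and a five-membered ring with two oxygens. That outer part is drawn alike on both sides. The new feature of the product is a three-membered ring made of one carbon and two oxygens.

The step drawn here, read from left to right, is a closure of a carbonyl oxide to a dioxirane.

So O9 has to reach C4. I want to know how high the saddle point of that closure stands, and how far the number differs from one level to the next. The saddle point and the minima on both sides come from optimisation at B3LYP-D3(BJ)/def2-SVP. Every other level here is a single point on those structures.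

Before I touch an energy, I fix the setting, unless another is named: electronic energy, B3LYP-D3(BJ)/def2-SVP, the gas phase, with a barrier measured from the reactant at its lowest located minimum. I begin with the geometry's own level, which comes with a 22.2 kcal/mol barrier at B3LYP-D3(BJ)/def2-SVP in the gas phase, in electronic energy, above the reactant at its lowest located minimum. Beside it I set a 22.3 kcal/mol barrier at B3LYP/def2-SVP//B3LYP-D3(BJ)/def2-SVP in the gas phase, in electronic energy, above the reactant at its lowest located minimum. Then I change both functional and basis set, and I get a 22.1 kcal/mol barrier at PBE0-D3(BJ)/def2-TZVP//B3LYP-D3(BJ)/def2-SVP in the gas phase, in electronic energy, above the reactant at its lowest located minimum. The last single point brings a 23.0 kcal/mol barrier at ωB97X-D/def2-SVP//B3LYP-D3(BJ)/def2-SVP in the gas phase, in electronic energy, above the reactant at its lowest located minimum.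

Now the far end of the step, in the same order. The geometry's own level carries a -21.0 kcal/mol reaction energy at B3LYP-D3(BJ)/def2-SVP in the gas phase, in electronic energy, between the reactant and the product, each at its lowest located minimum. Next stands a -20.7 kcal/mol reaction energy at B3LYP/def2-SVP//B3LYP-D3(BJ)/def2-SVP in the gas phase, in electronic energy, between the reactant and the product, each at its lowest located minimum. The third entry is a -21.6 kcal/mol reaction energy at PBE0-D3(BJ)/def2-TZVP//B3LYP-D3(BJ)/def2-SVP in the gas phase, in electronic energy, between the reactant and the product, each at its lowest located minimum. I close this list with a -24.8 kcal/mol reaction energy at ωB97X-D/def2-SVP//B3LYP-D3(BJ)/def2-SVP in the gas phase, in electronic energy, between the reactant and the product, each at its lowest located minimum.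

Back to the barrier. What does the dispersion term do to it?

At B3LYP-D3(BJ)/def2-SVP, in electronic energy, the D3(BJ) dispersion term moves the barrier, counted from the reactant at its lowest located minimum, by 0.1 kcal/mol: the two values count as about the same.

What separates the geometry's own level from the next one?

From B3LYP-D3(BJ)/def2-SVP to PBE0-D3(BJ)/def2-TZVP//B3LYP-D3(BJ)/def2-SVP the barrier, counted from the reactant at its lowest located minimum, moves by 0.1 kcal/mol: the two values count as about the same; both barriers are in electronic energy in the gas phase.

And the remaining level?

From B3LYP-D3(BJ)/def2-SVP to ωB97X-D/def2-SVP//B3LYP-D3(BJ)/def2-SVP the barrier, counted from the reactant at its lowest located minimum, moves by 0.8 kcal/mol: the two values count as about the same; both barriers are in electronic energy in the gas phase.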